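What do people mean by "the barrier" of this step, when one saddle point carries several numbers?

Let us read the drawing first: `C[C:6]#[N+:5][S-:1].CC(C)N(C)[C:4]#[N:7]>>CC(C)N(C)[c:4]1[s:1][n:5][c:6](C)[n:7]1`. On the left, C6 carries a methyl group and a triple bond to N5, and N5 bears the positive formal charge and the sulfur S1, which bears the negative one. In the second molecule, C4 carries an amino nitrogen with a methyl and an isopropyl group, and C4 has a triple bond to N7. Two bonds form, C6-N7 and S1-C4. The product as drawn holds a five-membered ring. As drawn, from left to right, this step is a 1,3-dipolar cycloaddition of a nitrile sulfide to a nitrile.

Now your question splits in two. Which kind of energy do we quote for the saddle point, and from which starting point do we count it?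

What follows is electronic energy at ωB97M-V/def2-TZVP on geometries from B3LYP-D3(BJ)/def2-SVP in the gas phase wherever nothing else is named, with each barrier counted from the separated molecules. On that convention, the step has a barrier in electronic energy above the separated molecules at ωB97M-V/def2-TZVP//B3LYP-D3(BJ)/def2-SVP in the gas phase that comes to 6.9 kcal/mol.

Zero-point energy is the vibrational energy that a molecule keeps at absolute zero. With that term included, the saddle point has a barrier in electronic energy with zero-point energy above the separated molecules at ωB97M-V/def2-TZVP//B3LYP-D3(BJ)/def2-SVP in the gas phase that comes to 8.0 kcal/mol. Enthalpy is the next kind, and there we have a barrier in enthalpy above the separated molecules at ωB97M-V/def2-TZVP//B3LYP-D3(BJ)/def2-SVP in the gas phase that comes to 7.6 kcal/mol. Free energy comes after it, with a barrier in free energy (harmonic, 1 atm) above the separated molecules at ωB97M-V/def2-TZVP//B3LYP-D3(BJ)/def2-SVP in the gas phase that comes to 18.6 kcal/mol. The low modes can be treated another way, which gives a barrier in free energy (low modes after Grimme, 1 atm) above the separated molecules at ωB97M-V/def2-TZVP//B3LYP-D3(BJ)/def2-SVP in the gas phase that comes to 19.8 kcal/mol. Changing the standard state gives a barrier in free energy (harmonic, 1 M) above the separated molecules at ωB97M-V/def2-TZVP//B3LYP-D3(BJ)/def2-SVP in the gas phase that comes to 16.8 kcal/mol. With both the low-mode treatment and that standard state, the step has a barrier in free energy (low modes after Grimme, 1 M) above the separated molecules at ωB97M-V/def2-TZVP//B3LYP-D3(BJ)/def2-SVP in the gas phase that comes to 17.9 kcal/mol.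

Turn to the starting point. The two partners also form a complex, the minimum at the reactant end of the path, and a count can start there as well as from the separated molecules. Counted from that complex, the saddle point has a barrier in electronic energy above the complex of the two partners at ωB97M-V/def2-TZVP//B3LYP-D3(BJ)/def2-SVP in the gas phase that comes to 16.1 kcal/mol. The same complex serves as the zero for a barrier in free energy (harmonic, 1 atm) above the complex of the two partners at ωB97M-V/def2-TZVP//B3LYP-D3(BJ)/def2-SVP in the gas phase that comes to 17.7 kcal/mol. How far apart do the two zeros lie? Counted from the complex of the two partners the barrier in electronic energy at B3LYP-D3(BJ)/def2-SVP in the gas phase is 11.7 kcal/mol higher than counted from the separated molecules. Keep basis-set superposition in mind: with a double-zeta basis, partners that sit close use each other's basis functions, so the complex and the saddle point both come out a few kcal/mol too low relative to the separated molecules.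

Where does the step lead? It has a reaction energy in electronic energy between the minima at the two ends of the path at B3LYP-D3(BJ)/def2-SVP in the gas phase that comes to -48.0 kcal/mol. It also has a reaction energy in electronic energy between the minima at the two ends of the path at ωB97M-V/def2-TZVP//B3LYP-D3(BJ)/def2-SVP in the gas phase that comes to -54.6 kcal/mol.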